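`CO[B:3](OC)[CH2:4][C:6]#[C:8]C1CC1.[CH2:7]=[O:9]`

Boron B3 carries two methoxy groups and the methylene carbon C4. C4 is joined to C6, one end of a triple bond, and the other end, C8, bears a cyclopropyl group. The partner is formaldehyde, with C7 double-bonded to O9. The reaction as drawn is `CO[B:3](OC)[CH2:4][C:6]#[C:8]C1CC1.[CH2:7]=[O:9]>>CO[B:3](OC)[O:9][CH2:7][C:8](C1CC1)=[C:6]=[CH2:4]`. As drawn, from left to right, this step is a propargylboration of an aldehyde, in which the far end of the triple bond takes the carbonyl carbon over a ring of six.

Which bonds change? C8-C7 forms and B3-O9 forms, while C4-B3 breaks. C6-C4 rises to a double bond, C6-C8 drops from a triple to a double bond, and O9-C7 drops to a single bond.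

How hard should this be? The forecaster reasoned that formaldehyde should face little resistance as the most electrophilic carbonyl. It thought that the two methoxy groups would soften the Lewis acidity of boron and raise the barrier somewhat. The forecaster expected boron to stay acidic enough to activate formaldehyde. It judged that making an allene from an alkyne would put the barrier slightly over that of the allyl analogue. A clearly downhill step should result from trading a carbon-boron bond and the carbonyl pi bond for a strong boron-oxygen bond and a new carbon-carbon sigma bond. The forecaster expected the allene to trim this gain a little.

How high is the barrier, then? Barriers are counted from the separated molecules; unless something else is named they are given in electronic energy, in the gas phase, at ωB97M-V/def2-TZVP//B3LYP-D3(BJ)/def2-SVP. On that count the calculation gives a 4.0 kcal/mol barrier in electronic energy above the separated molecules at ωB97M-V/def2-TZVP//B3LYP-D3(BJ)/def2-SVP in the gas phase. The blind forecast of 14.0 kcal/mol for the barrier in electronic energy above the separated molecules at ωB97M-V/def2-TZVP//B3LYP-D3(BJ)/def2-SVP in the gas phase lies 10.0 kcal/mol over the calculated value.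

What does each kind of energy make of this saddle point? Zero-point energy is the vibrational energy that a molecule retains even in its lowest state. Including it yields a 6.2 kcal/mol barrier in electronic energy with zero-point energy above the separated molecules at ωB97M-V/def2-TZVP//B3LYP-D3(BJ)/def2-SVP in the gas phase. Enthalpy is the next kind, with a 4.7 kcal/mol barrier in enthalpy above the separated molecules at ωB97M-V/def2-TZVP//B3LYP-D3(BJ)/def2-SVP in the gas phase. Free energy comes next, with a 19.6 kcal/mol barrier in free energy (harmonic, 1 atm) above the separated molecules at ωB97M-V/def2-TZVP//B3LYP-D3(BJ)/def2-SVP in the gas phase. The treatment of the low modes brings an 18.9 kcal/mol barrier in free energy (low modes after Grimme, 1 atm) above the separated molecules at ωB97M-V/def2-TZVP//B3LYP-D3(BJ)/def2-SVP in the gas phase. The standard state is the remaining choice, with a 17.7 kcal/mol barrier in free energy (harmonic, 1 M) above the separated molecules at ωB97M-V/def2-TZVP//B3LYP-D3(BJ)/def2-SVP in the gas phase. Both choices at once leave a 17.0 kcal/mol barrier in free energy (low modes after Grimme, 1 M) above the separated molecules at ωB97M-V/def2-TZVP//B3LYP-D3(BJ)/def2-SVP in the gas phase.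

From where else can the count start? The two partners also form a complex, and that complex is a second zero. The second zero yields a 10.0 kcal/mol barrier in electronic energy above the complex of the two partners at ωB97M-V/def2-TZVP//B3LYP-D3(BJ)/def2-SVP in the gas phase. In free energy the same zero carries a 13.3 kcal/mol barrier in free energy (low modes after Grimme, 1 M) above the complex of the two partners at ωB97M-V/def2-TZVP//B3LYP-D3(BJ)/def2-SVP in the gas phase.

Where does the step lead? The two sides show a -48.2 kcal/mol reaction energy in electronic energy between the separate, relaxed molecules of the two sides at ωB97M-V/def2-TZVP//B3LYP-D3(BJ)/def2-SVP in the gas phase. The blind forecast of -28.0 kcal/mol for the reaction energy in electronic energy between the separate, relaxed molecules of the two sides at ωB97M-V/def2-TZVP//B3LYP-D3(BJ)/def2-SVP in the gas phase lies 20.2 kcal/mol over the calculated value. The path has a -41.4 kcal/mol reaction energy in electronic energy between the minima at the two ends of the path at ωB97M-V/def2-TZVP//B3LYP-D3(BJ)/def2-SVP in the gas phase. The geometry's own level has a -42.5 kcal/mol reaction energy in electronic energy between the minima at the two ends of the path at B3LYP-D3(BJ)/def2-SVP in the gas phase.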